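How high is the barrier of this step, and how much does that number depend on the level of theory?

Begin with the ring of atoms in which the bonds change, and read it from the reaction as drawn: `Cl[C:6]1=[CH:1][CH:4]=[CH:8]CC1.N#C[C:5]#[CH:7]>>N#C[C:5]1=[CH:7][C@@H:8]2CC[C@@:6]1(Cl)[CH:1]=[CH:4]2`. C6, C1, C4 and C8 belong to the diene, C5 and C7 to the alkyne, and at the saddle point these reacting atoms form a ring of six atoms. As drawn, from left to right, this step is a Diels-Alder reaction with an alkyne as the dienophile.

Now go round that ring. Two bonds form, C6-C5 and C8-C7. C1-C4 rises to a double bond, while C6-C1 and C4-C8 each drop to a single bond. C5-C7 is a triple bond in the reactant and a double bond in the product. The chlorine stays on C6 and the cyano group stays on C5. Two methylene carbons link C6 and C8 in the diene, and they remain as a bridge between those atoms in the product.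

The saddle point and the minima on both sides were optimised at B3LYP-D3(BJ)/def2-SVP. The energies at ωB97X-D/def2-SVP and ωB97X-D/def2-TZVP are single points on those geometries. Two questions are open. What does each of the other levels do to the barrier of this one saddle point? And how high is that barrier at each level?

Unless the sentence names something else, read every energy as electronic energy at B3LYP-D3(BJ)/def2-SVP in the gas phase and every barrier as measured from the separated molecules. Take a new functional on the same basis set: from B3LYP-D3(BJ)/def2-SVP to ωB97X-D/def2-SVP//B3LYP-D3(BJ)/def2-SVP the barrier, counted from the separated molecules, rises by 5.9 kcal/mol; both barriers are in electronic energy in the gas phase. Then let the basis set change as well: from B3LYP-D3(BJ)/def2-SVP to ωB97X-D/def2-TZVP//B3LYP-D3(BJ)/def2-SVP the barrier, counted from the separated molecules, rises by 8.9 kcal/mol; both barriers are in electronic energy in the gas phase.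

As for the barriers themselves, the barrier in electronic energy above the separated molecules in the gas phase, always with the saddle point and the minima on both sides as optimised at B3LYP-D3(BJ)/def2-SVP, comes to 12.1 kcal/mol at B3LYP-D3(BJ)/def2-SVP, 18.0 kcal/mol at ωB97X-D/def2-SVP and 21.0 kcal/mol at ωB97X-D/def2-TZVP.

Now compare the two ends of the reaction, the separate reactants and the product. The step carries a reaction energy that comes to -50.9 kcal/mol between the separate, relaxed molecules of the two sides, in electronic energy at B3LYP-D3(BJ)/def2-SVP in the gas phase. Next in the same order comes a reaction energy that comes to -56.7 kcal/mol between the separate, relaxed molecules of the two sides, in electronic energy at ωB97X-D/def2-SVP//B3LYP-D3(BJ)/def2-SVP in the gas phase. The series closes with a reaction energy that comes to -50.3 kcal/mol between the separate, relaxed molecules of the two sides, in electronic energy at ωB97X-D/def2-TZVP//B3LYP-D3(BJ)/def2-SVP in the gas phase.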